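`C[S@:4]([CH2:6][C:7](c1cccc(Cl)c1)=[CH2:5])=[O:1]>>C[S:4][O:1][CH2:5][C:7](c1cccc(Cl)c1)=[CH2:6]`

`C[S@:4]([CH2:6][C:7](C=O)=[CH2:5])=[O:1]>>C[S:4][O:1][CH2:5][C:7](C=O)=[CH2:6]`

Each of the two reactions drawn here, read from left to right, is a [2,3]-sigmatropic rearrangement of an allylic sulfoxide or selenoxide (the Mislow-Evans type).

The single change between the two structures lies on C7: the 3-chlorophenyl member carries a benzene ring there, with chlorine meta to the point of attachment, and the formyl member carries an aldehyde group, its carbon bonded directly to C7. Each reactant is an allylic methyl sulfoxide. S4 bears a methyl group, O1 through a drawn double bond, and the methylene carbon C6; C6 is joined to C7, and C7 is joined to the terminal methylene C5 through a double bond. The same bonds change in both members. C5-O1 forms and C6-S4 breaks. C7-C6 rises to a double bond, C5-C7 drops to a single bond, and S4-O1 drops to a single bond. The reacting atoms S4, O1, C5, C7 and C6 form a ring of five atoms at the transition state. The varied group stands on C7, the central carbon of the allyl unit, next to C5 and C6, the two carbons at which a bond forms or breaks. Each product is an allylic methyl sulfenate ester: S4 bears the methyl group and O1, O1 is bonded to C5, and C6 is the terminal methylene of the double bond to C7.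

A gap is called only where it is larger than 1.0 kcal/mol; for either member a barrier is the height above the reactant at its lowest located minimum; each structure is the one optimised at B3LYP-D3(BJ)/def2-SVP, whatever the level of its energy; every barrier below is an electronic energy in the gas phase.

For the 3-chlorophenyl member the barrier at B3LYP-D3(BJ)/def2-SVP is 12.1 kcal/mol, for the formyl member it is 13.2 kcal/mol; the 3-chlorophenyl member's is the lower by 1.1 kcal/mol.

The 3-chlorophenyl member's barrier stands at 19.0 kcal/mol and the formyl member's at 20.3 kcal/mol at B3LYP-D3(BJ)/def2-TZVP: the two lie 1.3 kcal/mol apart, and the 3-chlorophenyl member has the lower barrier.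

Between B3LYP-D3(BJ)/def2-SVP and B3LYP-D3(BJ)/def2-TZVP the two barriers move by +6.9 kcal/mol (the 3-chlorophenyl member) and +7.1 kcal/mol (the formyl member); taken as the formyl member's barrier less the 3-chlorophenyl member's, the gap is +1.1 kcal/mol at B3LYP-D3(BJ)/def2-SVP and +1.3 kcal/mol at B3LYP-D3(BJ)/def2-TZVP, a move of 0.2 kcal/mol.

Over 155 counted pairs, made of 130 reactions of this class, by size, the median move is 6.2 kcal/mol for a barrier and 0.6 kcal/mol for a gap, and eight gaps of ten move by 1.2 kcal/mol or less; of the 99 pairs with a called gap at B3LYP-D3(BJ)/def2-SVP the order is the same at B3LYP-D3(BJ)/def2-TZVP for 81, the other way round for none and too close to call for 18; this pair is one of those counted.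

Turning to a further pair of the class, the gap at B3LYP-D3(BJ)/def2-SVP carries over to B3LYP-D3(BJ)/def2-TZVP as it is, within 1.2 kcal/mol in eight cases of ten; against a gap's 0.6 kcal/mol, a barrier's own median move is 6.2 kcal/mol: twice as much or more; what is counted is what the change of level does to a pair's gap, not the error of either level.

The gap of this pair moves by 0.2 kcal/mol, which lies within the 1.2 kcal/mol that covers eight cases of ten; the order of the two holds, with the 3-chlorophenyl member the lower at B3LYP-D3(BJ)/def2-SVP as at B3LYP-D3(BJ)/def2-TZVP.

How often such an estimate holds was counted on some computed cases of the class; for further cases it may hold less often.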